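In `[CH2:9]=[CH:5][CH2:2][O:8][c:7]1[cH:1][cH:11][cH:4]c(CC)c1` the ether oxygen O8 sits on ring carbon C7 and carries an allyl chain that runs from C2 through C5 to the terminal methylene C9. C1 is the ring carbon next to C7 and bears only a hydrogen. An ethyl group stands on the ring, on the unlabelled carbon next to C4.

What has to happen to reach `[CH2:2]=[CH:5][CH2:9][C@H:1]1[CH:11]=[CH:4]C(CC)=C[C:7]1=[O:8]`? O8-C2 breaks and C1-C9 forms. C7-O8 rises to a double bond, and C2-C5 rises to a double bond, while C5-C9 drops to a single bond. Six of the labelled atoms make up the ring of the transition state, which has the boat shape, and the change at C11-C4 lies outside that ring.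

How high should the saddle point lie? The forecaster reasoned that a boat arrangement over a flat, rigid ring would cost extra energy against a chair. It therefore expected the barrier to sit above that of a plain chair path. The ethyl group was expected to matter hardly at all.

Which side should lie deeper? The forecaster argued that the new carbonyl and the new carbon-carbon bond would almost repay what the ring gives up. It expected the dienone to end up a shade below the ether.

Energies need a convention: the level is ωB97M-V/def2-TZVP//B3LYP-D3(BJ)/def2-SVP in the gas phase and the energies are given in electronic energy, unless something else is named; a barrier is counted from the reactant at its lowest located minimum. For the climb the calculation finds a barrier of 44.2 kcal/mol in electronic energy above the reactant at its lowest located minimum at ωB97M-V/def2-TZVP//B3LYP-D3(BJ)/def2-SVP in the gas phase. The blind forecast of 37.0 kcal/mol for the barrier in electronic energy above the reactant at its lowest located minimum at ωB97M-V/def2-TZVP//B3LYP-D3(BJ)/def2-SVP in the gas phase lies 7.2 kcal/mol under the calculated value. Across the whole step it comes to a reaction energy of 6.8 kcal/mol in electronic energy between the separate, relaxed molecules of the two sides at ωB97M-V/def2-TZVP//B3LYP-D3(BJ)/def2-SVP in the gas phase. On the balance between ether and dienone, the blind forecast of -3.0 kcal/mol for the reaction energy in electronic energy between the separate, relaxed molecules of the two sides at ωB97M-V/def2-TZVP//B3LYP-D3(BJ)/def2-SVP in the gas phase lies 9.8 kcal/mol under the calculated value.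

What does the same saddle point give in other kinds of energy? With the vibrational ground state included, going from electronic energy to electronic energy with zero-point energy at B3LYP-D3(BJ)/def2-SVP in the gas phase lowers the barrier, counted from the reactant at its lowest located minimum, by 1.7 kcal/mol. Going from electronic energy to enthalpy at B3LYP-D3(BJ)/def2-SVP in the gas phase lowers the barrier, counted from the reactant at its lowest located minimum, by 2.0 kcal/mol. The harmonic treatment then yields a barrier of 43.7 kcal/mol in free energy (harmonic, 1 atm) above the reactant at its lowest located minimum at ωB97M-V/def2-TZVP//B3LYP-D3(BJ)/def2-SVP in the gas phase. When the low modes are handled after Grimme, the result is a barrier of 43.2 kcal/mol in free energy (low modes after Grimme, 1 atm) above the reactant at its lowest located minimum at ωB97M-V/def2-TZVP//B3LYP-D3(BJ)/def2-SVP in the gas phase.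

The standard state of a free energy fixes the concentration or pressure at which each species is counted, a molar concentration being the usual choice for dissolved species. With that choice the step has a barrier of 43.7 kcal/mol in free energy (harmonic, 1 M) above the reactant at its lowest located minimum at ωB97M-V/def2-TZVP//B3LYP-D3(BJ)/def2-SVP in the gas phase.

What do other levels make of the same geometries? Side by side, the barrier in electronic energy above the reactant at its lowest located minimum in the gas phase, always with the saddle point and the minima on both sides as optimised at B3LYP-D3(BJ)/def2-SVP, comes to 37.3 kcal/mol at B3LYP-D3(BJ)/def2-SVP, 44.2 kcal/mol at M06-2X/6-311+G(d,p), 46.0 kcal/mol at ωB97X-D/def2-SVP and 44.2 kcal/mol at ωB97M-V/def2-TZVP. Against the geometry's own level, going from B3LYP-D3(BJ)/def2-SVP to M06-2X/6-311+G(d,p)//B3LYP-D3(BJ)/def2-SVP, in electronic energy in the gas phase, raises the barrier, counted from the reactant at its lowest located minimum, by 6.8 kcal/mol. Likewise, going from B3LYP-D3(BJ)/def2-SVP to ωB97X-D/def2-SVP//B3LYP-D3(BJ)/def2-SVP, in electronic energy in the gas phase, raises the barrier, counted from the reactant at its lowest located minimum, by 8.6 kcal/mol.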